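In `C[C@@H:4]([O:5][CH:6]=[CH2:3])[C:8]#[C:2]c1ccccc1>>C[CH:4]=[C:8]=[C:2](c1ccccc1)[CH2:3][CH:6]=[O:5]`, the bond to be made is C3-C2 and the bond to be broken is O5-C4. The step drawn here, read from left to right, is a propargyl Claisen-type [3,3]-sigmatropic rearrangement to an allene.

The reactant `[CH2:3]=[CH:6][O:5][C@H:4](C)[C:8]#[C:2]c1ccccc1` is a vinyl ether. O5 joins two carbons: C6, the inner carbon of a vinyl group whose methylene end is C3, and C4, a stereocentre drawn with a defined configuration. Besides O5, C4 bears a methyl group, one hydrogen and C8. C8 is one end of the alkyne C8-C2, and the other end, C2, carries an unsubstituted phenyl ring. Read along the connectivity, the six atoms C3, C6, O5, C4, C8 and C2 make an open chain in the reactant, with the vinyl double bond at one end, the triple bond at the other and the oxygen between them. C3 and C2, the two termini of that chain, are the atoms that have to meet. At the saddle point these reacting atoms form a ring of six atoms.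

Beside the new bond C3-C2 and the loss of O5-C4, four bonds change order as drawn. C6-O5 rises to a double bond, C3-C6 drops to a single bond, C4-C8 rises to a double bond, and C8-C2 drops from triple to double. The product `C[CH:4]=[C:8]=[C:2]([CH2:3][CH:6]=[O:5])c1ccccc1` is drawn with no stereochemical mark. It is an allene and an aldehyde in one molecule, with C8 as the central carbon of the allene. C4 now bears the methyl group, one hydrogen and its double bond to C8. C2 now bears the phenyl ring and the methylene carbon C3, which links it to the aldehyde carbon C6. O5 is now attached to C6 alone.

On geometries from B3LYP-D3(BJ)/def2-SVP throughout: electronic energies in the gas phase, with barriers from the reactant at its lowest located minimum. This step's barrier is 27.9 kcal/mol at B3LYP-D3(BJ)/def2-SVP and 33.6 kcal/mol at ωB97M-V/def2-TZVP: it moves by +5.7 kcal/mol. Of its class 112 steps are computed alike: for them that move has a median of +4.7 kcal/mol, and eight of ten lie between +4.0 kcal/mol and +6.5 kcal/mol: this step lies inside that span. For a next step of this class computed alike: add the class's median to the barrier at B3LYP-D3(BJ)/def2-SVP and allow for 1.8 kcal/mol: so near the sum came to the barrier at ωB97M-V/def2-TZVP in eight of ten or more of these steps. For this step the sum is 32.6 kcal/mol and the barrier at ωB97M-V/def2-TZVP 33.6 kcal/mol: 1.0 kcal/mol apart, within the allowance.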